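Up on the left of the board goes `C[C@H]1C[CH2:5]/[C:8]1=[N:12]\[OH:9]`, the starting molecule of the first reaction, and on the right `C[CH:7]1[C:10](=O)[N:4]1[C:13](N)=O`, the starting molecule of the second reaction. We read the left one atom by atom. There is a ring of four carbons: C8, the methylene C5 next to it, a second methylene, and a carbon bearing a methyl group, which is bonded to C8 as well. That methyl-bearing carbon is a drawn stereocentre. C8 has a double bond out of the ring to N12, N12 is bonded to O9, and O9 carries H9. We are looking at an oxime of a methylcyclobutanone, with its hydroxyl group at the tip. Hydrogens sit on the methyl group, on every ring carbon except C8, and on O9.

Now the right one. Here the ring has three atoms: C7, C10 and N4. C7 bears a methyl group and a hydrogen, and C10 is a carbonyl carbon. N4 carries a carbamoyl group, with C13 as its carbonyl carbon and an amino group on C13. N4 therefore stands between two carbonyl carbons, C10 and C13. Hydrogens sit on the methyl group, on C7 and on the amino group; C10, N4 and C13 carry none.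

Where does each molecule go? The left one ends as `C[C@@H](C[CH3:5])[C:8]#[N+:12][O-:9]`, and the right one ends as `C[CH:7]([C:13](N)=O)[N:4]=[C:10]=O`.

We take the left side again. H9 has left O9 and sits on C5, which means that O9-H9 breaks and C5-H9 forms. C5-C8 breaks too, and the ring is gone. C5 is now the methyl end of an ethyl group, and that ethyl group hangs on the old methyl-bearing carbon, which is still bonded to C8. C8 therefore carries a branched chain of four carbons. The bond C8-N12 is drawn double at the start and triple at the end. N12 has a formal plus charge, O9 has a formal minus charge, and the group made of C8, N12 and O9 is a nitrile oxide. Counting the reacting atoms C5, C8, N12, O9 and H9, we get a ring of five atoms at the transition state.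

On the right, C7-C10 breaks, N4-C13 breaks, and C7-C13 forms. The carbamoyl group has moved from N4 onto C7, and the ring of three is open. N4-C10 rises to a double bond, and N4, C10 and the oxygen on C10 make an isocyanate group. C13 is now the carbon of a primary amide on C7. The reacting atoms C7, C10, N4 and C13 form a ring of four atoms at the transition state.

Now we look across the board. In each reaction two bonds break and one forms, a carbon-carbon bond of the ring is among those that break, and an open chain stands at the end. The rings are of different sizes, four atoms on the left and three on the right. What travels on the left is a hydrogen; what travels on the right is a carbamoyl group. The left product carries formal charges, and the right product carries none.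

Laying the two sets of changing bonds next to each other, we note that one or more of the bonds that form or break in the first reaction end at a hydrogen atom, in the second reaction none does; both start from one molecule and end as one; the two are paired because their electronic barriers lie within 5.0 kcal/mol, their heavy atoms within three, they share no molecule and are not of one class. All barriers here stand at ωB97M-V/def2-TZVP on geometries from B3LYP-D3(BJ)/def2-SVP in the gas phase; each barrier is counted from the minimum at the reactant end of the path. A frequency calculation at B3LYP-D3(BJ)/def2-SVP gives the zero-point and thermal terms; the temperature is 298.15 K. The barrier of the first reaction, kind by kind, in kcal/mol: 61.6 (electronic energy), 58.0 (with zero-point energy), 57.8 (enthalpy), 58.4 (free energy, harmonic, 1 atm), 58.3 (free energy, low modes after Grimme, 1 M). The barrier of the second reaction, kind by kind, in kcal/mol: 60.4 (electronic energy), 58.3 (with zero-point energy), 58.0 (enthalpy), 59.0 (free energy, harmonic, 1 atm), 58.8 (free energy, low modes after Grimme, 1 M). Moving the standard state from 1 atm to 1 M leaves both free-energy barriers as they are: in each reaction one species goes in and one saddle point comes out. Apart from the standard state, the last step moves the first reaction's barrier by -0.1 and the second's by -0.2 kcal/mol: the low modes' treatment after Grimme. The first reaction's barrier is the higher by 1.2 kcal/mol in electronic energy; in free energy (low modes after Grimme, 1 M) no more than 1.0 kcal/mol lies between the two. Zero-point energy changes the first reaction's barrier less the second's by -1.5, the step to enthalpy by +0.1, the step to free energy by -0.4 and the last step by +0.1 kcal/mol: -1.7 kcal/mol in all, from +1.2 kcal/mol in electronic energy to -0.5 kcal/mol in free energy (low modes after Grimme, 1 M); a plus raises the first reaction's barrier against the second's. No other step moves the gap as far as zero-point energy does; that step leads in 74 of every 100 pairs of this kind (a hydrogen at the changing bonds in one reaction alone; both from one molecule to one) chosen as this one is, computed alike, in which one step leads at all. Zero-point energy shifts the first reaction's barrier by -3.6 and the second reaction's by -2.1 kcal/mol; the lower of the two steps is the first reaction's. Back on the left of the board, O9-H9 stands at the tip of the oxime group, on the oxygen bonded to N12. The drawings show nine bonds to hydrogen at the start of the first reaction and six at the start of the second. Above 2,500 cm-1 the first reaction has nine modes in the reactant and eight at the saddle point, the second six and six; in both the first count equals the number of bonds to hydrogen atoms; O9-H9, the one bond to hydrogen that breaks in the first reaction, stands beside one such mode that is missing at its saddle point; the second reaction has no bond to hydrogen that breaks and keeps every such mode. Of the two zero-point steps the modes above 2,500 cm-1 give -5.3 in the first reaction and 0.0 kcal/mol in the second, the lower in the first reaction; all other modes together give +1.7 in the first and -2.1 kcal/mol in the second. As in 79 of 100 pairs of this kind, the reaction with a hydrogen among the atoms whose bonds form or break has the lower zero-point step; this share is counted over all pairs of the kind, and asks only which zero-point step is the lower. Stretches of bonds to hydrogen make up the modes above 2,500 cm-1; the first reaction's saddle point has one such stretch fewer than the reactant, that of the bond to hydrogen that breaks, and that stretch's zero-point energy comes off the barrier; all other modes together close again 3.8 kcal/mol of the gap of 5.3 kcal/mol that the modes above 2,500 cm-1 put between the two zero-point steps.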